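At the reactant end of the path stands the open-chain species `C=C[C-](C)[N+]#CCOC(C)=O`, and the step under study is `CC(=O)OC[C:2]#[N+:5][C-:1](C)[CH:6]=[CH2:3]>>CC(=O)OC[C:2]1=[N:5][C:1](C)=[CH:6][CH2:3]1`. Along the chain the reacting atoms run C3, C6, C1, N5, C2. C3 is a terminal methylene carbon, doubly bonded to C6. C6 carries one hydrogen and is joined to C1. C1 carries a methyl group and the formal negative charge. N5 bears the formal positive charge; it is joined to C1 by a single bond and to C2 by a triple bond. C2 carries the acetoxymethyl group, which is drawn alike on both sides of the arrow.

The step drawn here, read from left to right, is a 1,5-electrocyclisation of a C-vinyl nitrile ylide.

C3 and C2 are the two ends of this chain, and the one bond that forms joins them: C2-C3 closes a ring of five atoms, namely C2, N5, C1, C6 and C3. The drawn product carries no formal charges. Setting the two drawings side by side gives the remaining bookkeeping: C1-C6 rises to a double bond, C6-C3 drops to a single bond, and N5 and C2 are doubly bonded in the ring. The drawings leave the energies open, and the path has to supply them.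

Along the path, the level is B3LYP-D3(BJ)/def2-SVP in the gas phase, the energies are given in electronic energy and a barrier is counted from the minimum at the reactant end of the path, unless something else is named. For the bonds, the bond orders are of Wiberg's kind, in the IAO basis and the charges are IAO charges.

The bond to watch is C2-C3, between the two chain ends. 25% into the stretch of the path in which the bonds change, the electronic energy at B3LYP-D3(BJ)/def2-SVP in the gas phase stands at 11.4 kcal/mol above the minimum at the reactant end of the path; C2-C3 is 2.58 Å long (bond order 0.22). Where does the transition state lie? The transition state is reached at 36% of the stretch of the path in which the bonds change. How high does it stand? The climb comes out as a 12.0 kcal/mol barrier at B3LYP-D3(BJ)/def2-SVP in the gas phase, in electronic energy, above the minimum at the reactant end of the path. Beside it stands a 10.1 kcal/mol barrier at ωB97M-V/def2-TZVP//B3LYP-D3(BJ)/def2-SVP in the gas phase, in electronic energy, above the minimum at the reactant end of the path. How far has the forming bond C2-C3 come at the saddle point? Early or late is judged here by the bond order: the forming bond has come 24% of its way at the transition state (early under 40%, late over 60%), which makes it early; the place on the way, in per cent of the stretch, is a second measure. At which place on the path is C2-C3 half changed? C2-C3 is half changed at 56% of the stretch of the path in which the bonds change. The path has a single stage.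

Past the saddle point, C2-C3 is again the bond to look at. 96% into the stretch of the path in which the bonds change, the electronic energy at B3LYP-D3(BJ)/def2-SVP in the gas phase stands at 24.5 kcal/mol below the minimum at the reactant end of the path; C2-C3 is 1.69 Å long (bond order 0.94). The path goes on beyond the point at 96% of that stretch: the energy there is still 14.7 kcal/mol above the minimum at the product end of the path. The calculation gives a -39.2 kcal/mol reaction energy at B3LYP-D3(BJ)/def2-SVP in the gas phase, in electronic energy, between the minima at the two ends of the path. B3LYP-D3(BJ)/def2-SVP puts this step's reaction energy too high: on the same geometries ωB97M-V/def2-TZVP gives -47.9 kcal/mol.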